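Let us start with what the drawing gives us, and take our time over it. Here is the step, with its labels: `CS(=O)(=O)[C-:4]([N+:7](C)=[CH2:1])[C:3](C(F)(F)F)=[O:5]>>CS(=O)(=O)[C:4]1=[C:3](C(F)(F)F)[O:5][CH2:1][N:7]1C`. As drawn, from left to right, this step is a ring closure of an acyl azomethine ylide to a 4-oxazoline.

Look at the left side. C4 carries the formal negative charge and has three neighbours: the sulfur of the methylsulfonyl group, N7 and C3. N7 carries the formal positive charge. It bears a methyl group and has a double bond to the methylene carbon C1. C3 bears the trifluoromethyl group and has a double bond to O5. Read along the chain, the atoms we care about run C1, N7, C4, C3, O5, with the methylene end at one terminus and the carbonyl oxygen at the other.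

Now the right side. The product as drawn holds a five-membered ring. C1-O5 is the new bond. C3-O5 drops to a single bond, and so does N7-C1. C4-C3 rises to a double bond. The methylsulfonyl group is still on C4 and the trifluoromethyl group is still on C3. Both formal charges are gone from the drawing.

The drawing tells us which bonds change, and it leaves the energies open, so we turn to the calculation. We need two conventions on the board. For the energies, unless something else is named, barriers are counted from the minimum at the reactant end of the path and given in electronic energy, in the gas phase, at B3LYP-D3(BJ)/def2-SVP. Bond orders are Wiberg bond orders in the IAO basis. The path has a single stage.

We walk the path from the reactant end, with our eyes on C1 and O5: the point at 3% of the stretch of the path in which the bonds change has an electronic energy at B3LYP-D3(BJ)/def2-SVP in the gas phase of 1.5 kcal/mol above the minimum at the reactant end of the path, with 2.40 Å for C1-O5 (bond order 0.14).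

How high is the barrier? The climb comes out as a barrier that comes to 4.5 kcal/mol in electronic energy above the minimum at the reactant end of the path at B3LYP-D3(BJ)/def2-SVP in the gas phase. Right beside it stands a barrier that comes to 2.6 kcal/mol in electronic energy above the minimum at the reactant end of the path at ωB97M-V/def2-TZVP//B3LYP-D3(BJ)/def2-SVP in the gas phase.

Where does the transition state lie? Early or late is judged here by the bond order: the forming bond has come 39% of its way at the transition state (early under 40%, late over 60%), which makes it early; the place on the way, in per cent of the stretch, is a second measure. As for that second measure, 51% of the stretch of the path in which the bonds change lies before the transition state.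

Back to C1 and O5: the point at 73% of the stretch of the path in which the bonds change has an electronic energy at B3LYP-D3(BJ)/def2-SVP in the gas phase of 1.8 kcal/mol above the minimum at the reactant end of the path, with 1.73 Å for C1-O5 (bond order 0.65). The point at 73% of that stretch is not the path's end: its energy stands 8.5 kcal/mol above the minimum at the product end of the path. The step carries a -6.7 kcal/mol reaction energy in electronic energy between the minima at the two ends of the path at B3LYP-D3(BJ)/def2-SVP in the gas phase.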